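Look at the two structures with me, with nothing else at hand. The forecaster thought at once of a group transfer in which one molecule hands a hydrogen to the other while a carbon-carbon bond is made. Here is the reaction with its labels: `[H]/[N:7]=[CH:6]/[CH:1]=[C:3](\C)N.C=[CH2:4]>>C=[CH:4][C:3](C)(N)/[CH:1]=[CH:6]\[NH2:7]`. You can read the changes off the drawing. C3-C4 forms, N7-H4 forms, and C4-H4 breaks. The hydrogen that moves sits on a carbon of a double bond, and that double bond is still there in the product. The reacting atoms close a ring of six atoms at the transition state.

What did the forecaster make of this? The forecaster reasoned that the amino group on C3 would push electron density toward N7, so that N7 should accept the hydrogen willingly. It reasoned also that C3 would become a quaternary carbon, and that bringing C4 in there should cost energy. The forecaster argued that the hydrogen on the double bond would be hard to pull away, since that bond was thought to be strong. The forecaster judged that nothing in the small alkene would help it to give the hydrogen up. The barrier was therefore expected to be very high. And where on the path should the saddle point lie? The forecaster reasoned that much of the new bonding would have to be built before the system is stabilised, so it expected a late transition state. C4-H4 should then be stretched considerably, and the forecaster pictured H4 nearer to nitrogen than to carbon.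

Now to the calculation, and names come before anything else: partner A is `C=[CH2:4]`, which bears H4 and C4, and partner B is `[H]/[N:7]=[CH:6]/[CH:1]=[C:3](\C)N`, which bears C1, C3, C6 and N7. Start with the hydrogen, which is what moves. At the start of the path the optimised structure has C4-H4 measuring 1.10 Å at the reactant end of the path. At the saddle point you find C4-H4 measuring 1.47 Å at the transition state. The forecast of 1.42 Å for C4-H4 was 0.05 Å too short, which counts as a hit. How close has H4 come to nitrogen? The same geometry has N7-H4 measuring 1.21 Å, and the path ends with N7-H4 measuring 1.02 Å at the product end of the path. On this second distance, the blind forecast of 1.28 Å for N7-H4 at the transition state was 0.07 Å too long, which counts as a hit. The carbon-carbon contact completes the ring, with C3-C4 measuring 2.31 Å. Which atoms move in the imaginary mode? The saddle point carries a single imaginary frequency of 1229i cm-1. Within that mode, C4-H4 makes up 55% of the stretching of the three forming and breaking bonds in the imaginary mode, while N7-H4 makes up 44% of the stretching of the three forming and breaking bonds in the imaginary mode and C3-C4 makes up 1% of the stretching of the three forming and breaking bonds in the imaginary mode.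

How high is the climb? A convention is needed here: what follows is electronic energy at M06-2X/def2-TZVP on geometries from B3LYP-D3(BJ)/def2-SVP in the gas phase wherever nothing else is named, with each barrier counted from the complex of the two partners. The geometry's own method yields a 40.6 kcal/mol barrier in electronic energy above the complex of the two partners at B3LYP-D3(BJ)/def2-SVP in the gas phase. A second functional returns a 44.9 kcal/mol barrier in electronic energy above the complex of the two partners at ωB97M-V/def2-TZVP//B3LYP-D3(BJ)/def2-SVP in the gas phase. The reference value is a 43.8 kcal/mol barrier in electronic energy above the complex of the two partners at M06-2X/def2-TZVP//B3LYP-D3(BJ)/def2-SVP in the gas phase. The blind forecast of 52.0 kcal/mol for the barrier in electronic energy above the complex of the two partners at M06-2X/def2-TZVP//B3LYP-D3(BJ)/def2-SVP in the gas phase was 8.2 kcal/mol too high.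

You may ask what each molecule pays to reach that geometry. In the calculation, the electronic distortion energy of partner B at B3LYP-D3(BJ)/def2-SVP in the gas phase, 21.8 kcal/mol, is smaller than that of partner A, 37.9 kcal/mol. Set against these costs stands an electronic interaction energy of -24.2 kcal/mol between the two distorted partners at the transition state at B3LYP-D3(BJ)/def2-SVP in the gas phase.

That leaves the position of the saddle point on the path. One more convention: charges are IAO charges and bond orders are Wiberg bond orders in the IAO basis, at B3LYP-D3(BJ)/def2-SVP. Bond by bond, C4-H4 has made 61% of its change in bond order at the transition state, N7-H4 has made 59% of its change in bond order, and C3-C4 has made 31% of its change in bond order. Over all of them, the three forming and breaking bonds have made 50% of their change in bond order on average. As to the place on the path, the blind forecast that the transition state would be late does not hold: the saddle point is central.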